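`Cl[C:6]1=[CH:5][CH:9]=[CH:8]C1.O=C1C=C(Cl)C(=O)[CH:3]=[CH:1]1`

Two carbon-carbon bonds have to be made in this step: C6-C3 forms and C8-C1 forms. No bond is broken outright. Within the diene `Cl[C:6]1=[CH:5][CH:9]=[CH:8]C1`, C6-C5 drops to a single bond, C9-C8 drops to a single bond, and C5-C9 rises to a double bond. In the quinone `O=C1C=C(Cl)C(=O)[CH:3]=[CH:1]1`, C3-C1 drops to a single bond. C6 carries a chlorine atom, whereas C8 carries hydrogen. The C3-C1 bond is the unsubstituted alkene of the quinone; its other ring alkene bears the second chlorine and takes no part. The product `O=C1C=C(Cl)C(=O)[C@@H:3]2[C@H:1]1[C@@H:8]1[CH:9]=[CH:5][C@@:6]2(Cl)C1` is a bridged adduct in which the methylene group of the diene spans C6 and C8.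

At the saddle point the reacting atoms form a ring of six atoms, and the approach is endo. The saddle point and the minima on both sides were optimised at B3LYP-D3(BJ)/def2-SVP in the gas phase; the other levels considered here are single points on those structures.

What this case can show is limited to one matter. How high is the barrier at the level of the geometries, and what does each of the other levels make of the same step? What reaction energy goes with each? A convention comes before any value: unless something else is named, an energy here is an electronic energy at B3LYP-D3(BJ)/def2-SVP in the gas phase, and a barrier is counted from the separated molecules.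

For the cycloaddition, the barrier in electronic energy above the separated molecules in the gas phase, always with the saddle point and the minima on both sides as optimised at B3LYP-D3(BJ)/def2-SVP, comes to 2.6 kcal/mol at B3LYP-D3(BJ)/def2-SVP, 8.0 kcal/mol at ωB97X-D/6-311+G(d,p) and 6.6 kcal/mol at ωB97X-D/def2-SVP.

The energy of the adduct relative to its components is a separate quantity. The level of the geometries yields a -24.8 kcal/mol reaction energy in electronic energy between the separate, relaxed molecules of the two sides at B3LYP-D3(BJ)/def2-SVP in the gas phase. The first set of single points returns a -32.0 kcal/mol reaction energy in electronic energy between the separate, relaxed molecules of the two sides at ωB97X-D/def2-SVP//B3LYP-D3(BJ)/def2-SVP in the gas phase. With the second set the result is a -28.6 kcal/mol reaction energy in electronic energy between the separate, relaxed molecules of the two sides at ωB97X-D/6-311+G(d,p)//B3LYP-D3(BJ)/def2-SVP in the gas phase.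

The differences in the barrier against the level of the geometries can then be stated, in the same order. For this saddle point, going from B3LYP-D3(BJ)/def2-SVP to ωB97X-D/def2-SVP//B3LYP-D3(BJ)/def2-SVP, in electronic energy in the gas phase, raises the barrier, counted from the separated molecules, by 4.0 kcal/mol. Likewise, going from B3LYP-D3(BJ)/def2-SVP to ωB97X-D/6-311+G(d,p)//B3LYP-D3(BJ)/def2-SVP, in electronic energy in the gas phase, raises the barrier, counted from the separated molecules, by 5.4 kcal/mol.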